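Start with the groups, and read them off the labelled reaction: `CO/[C:8](=[N:7]\C)[N-:5][N+:2]#[C:3]C(C)(C)C>>CO[c:8]1[n:7](C)[c:3](C(C)(C)C)[n:2][n:5]1`. The step drawn here, read from left to right, is a ring closure of an N-imidoyl nitrile imine to a 4H-1,2,4-triazole. What sits on the atoms that react? In the reactant, C3 carries a tert-butyl group and is triple-bonded to N2. N2 bears the formal positive charge and is joined to N5, which bears the formal negative charge. N5 is bonded to C8, and C8 carries a methoxy group and stands in a double bond to N7, which carries a methyl group. Which bond is new? You can name it from the labels: C3-N7 forms, and it joins the two ends of the chain. And the bonds in between? Write the product with localised bonds and you can read them off: N5-C8 rises to a double bond, C8-N7 drops to a single bond, and C3-N2, triple on the left, is a double bond on the right. The product has a five-membered ring of C3, N2, N5, C8 and N7, and it carries no formal charges. N7 now has three single bonds: to its methyl group, to C3 and to C8. Nothing was optimised in a solvent model: the gas-phase geometries are kept, and the energy in such a model is computed on them as they are; every barrier here is an electronic energy at B3LYP-D3(BJ)/def2-SVP; as its zero a barrier has the reactant at its lowest located minimum. This step has a barrier of 4.9 kcal/mol in the gas phase and one of 5.7 kcal/mol in a conductor-like polarizable continuum model of acetonitrile; that makes a shift of +0.8 kcal/mol. Looking at all 44 counted steps of this class, a median shift of +0.9 kcal/mol is found, and a span of +0.3 kcal/mol to +1.4 kcal/mol for eight of ten; this step, itself counted, lies within that span. Should a further step of the class come up, add 0.9 kcal/mol to the value in the gas phase, and the result estimates that step's barrier in the conductor-like model of acetonitrile, plus or minus 0.6 kcal/mol (so far does the span reach from its median); the margin is on the shift alone, not on how true the continuum model is; more than half of the median shift is margin here (0.6 kcal/mol of 0.9 kcal/mol): the direction carries to a further step, the size much less so. For the step at hand, 4.9 kcal/mol plus 0.9 kcal/mol gives 5.8 kcal/mol, and the calculation in the conductor-like model of acetonitrile has 5.7 kcal/mol, a distance of 0.1 kcal/mol, inside the margin; without the 0.9 kcal/mol of the rule the gap is 0.8 kcal/mol.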